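`c1ccc([CH:7]=[N+:4]=[N-:6])cc1.COC[C:1]#[CH:3]>>COC[C:1]1=[CH:3][N:6]=[N:4][C@H:7]1c1ccccc1`

`CN(C)C(=O)[CH:7]=[N+:4]=[N-:6].COC[C:1]#[CH:3]>>COC[C:1]1=[CH:3][N:6]=[N:4][C@@H:7]1C(=O)N(C)C`

Read from left to right, both reactions drawn here are of one class: each is a 1,3-dipolar cycloaddition of a diazo compound to an alkyne.

Both reactions share one partner, a terminal alkyne whose C1 carries a methoxymethyl group and whose C3 carries a hydrogen. The other partner in each reaction holds a diazo chain of C7, N4 and N6, with a formal positive charge on the central N4 and a formal negative charge on the outer N6. In both the phenyl member and the dimethylcarbamoyl member, C7-C1 forms and N6-C3 forms, joining the two ends of the diazo chain to the two alkyne carbons; no bond is drawn as breaking. C7-N4 drops to a single bond, and C1-C3 drops to a double bond. The one group that differs stands directly on C7, an atom that gains a bond. In the phenyl member it is a benzene ring attached through a ring carbon; in the dimethylcarbamoyl member it is attached through a carbonyl carbon, which also bears a nitrogen with two methyl groups. Each product is a neutral five-membered ring of C1, C3, N6, N4 and C7, in which C7 is a saturated carbon bearing one hydrogen and the group that differs.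

The barriers are given in electronic energy, in the gas phase; the energies at both levels rest on the geometries optimised at B3LYP-D3(BJ)/def2-SVP; either member's barrier starts from the separated molecules; two barriers that lie 1.0 kcal/mol or less apart count as too close to call.

The phenyl member comes to a barrier of 8.8 kcal/mol at B3LYP-D3(BJ)/def2-SVP, the dimethylcarbamoyl member to one of 12.7 kcal/mol: the phenyl member has the lower barrier, by 3.9 kcal/mol.

At B3LYP-D3(BJ)/def2-TZVP one finds a barrier of 12.4 kcal/mol for the phenyl member and of 17.3 kcal/mol for the dimethylcarbamoyl member, a gap of 4.9 kcal/mol with the phenyl member as the lower.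

Set against B3LYP-D3(BJ)/def2-SVP, B3LYP-D3(BJ)/def2-TZVP moves the phenyl member's barrier by +3.6 kcal/mol and the dimethylcarbamoyl member's by +4.6 kcal/mol; taken as the dimethylcarbamoyl member's barrier less the phenyl member's, the gap is +3.9 kcal/mol at B3LYP-D3(BJ)/def2-SVP and +4.9 kcal/mol at B3LYP-D3(BJ)/def2-TZVP, a move of 1.0 kcal/mol.

Among 407 counted pairs that 380 reactions of the class form, the median size of a barrier's move is 2.5 kcal/mol, that of a gap's move 0.4 kcal/mol; 1.0 kcal/mol or less is the move of eight gaps in ten; where the gap is called at B3LYP-D3(BJ)/def2-SVP, in 282 pairs, the order holds at B3LYP-D3(BJ)/def2-TZVP in 247, turns in 1 and is too close to call in 34; this pair is among those counted.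

If a further pair of this class is in question, the estimate of the gap at B3LYP-D3(BJ)/def2-TZVP is the gap at B3LYP-D3(BJ)/def2-SVP, to within 1.0 kcal/mol in eight cases of ten; a single barrier is another matter: its median move, 2.5 kcal/mol, is at least twice the gap's, 0.4 kcal/mol; these numbers leave aside how near either level comes to the truth.

This pair's own move of the gap, 1.0 kcal/mol, lies within the 1.0 kcal/mol that covers eight cases of ten; the phenyl member has the lower barrier at B3LYP-D3(BJ)/def2-SVP and at B3LYP-D3(BJ)/def2-TZVP alike: the order holds.

How often such an estimate holds was counted on some computed cases of the class; for further cases it may hold less often.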